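Look at two dienes side by side: `C=CC(=C)C(F)(F)F`, the trifluoromethyl member, and `C=CC(=C)F`, the fluoro member. Each of them meets the same aldehyde, `O=CCc1c(F)c(F)c(F)c(F)c1F`. What do they make? Here is the fluoro case as drawn, with every reacting atom numbered: `F[C:9]([CH:6]=[CH2:1])=[CH2:4].Fc1c(F)c(F)c(C[CH:7]=[O:5])c(F)c1F>>Fc1c(F)c(F)c(C[C@H:7]2[CH2:1][CH:6]=[C:9](F)[CH2:4][O:5]2)c(F)c1F`. Take a moment and follow the numbers with your finger, because everything today hangs on them.

C1 and C4 are the two methylene ends of the diene, C7 is the aldehyde carbon, and O5 is its oxygen. Which bonds are new? C1-C7 forms and C4-O5 forms, and at the transition state the reacting atoms make a ring of six atoms: C1, C6, C9, C4, O5 and C7. Which bonds change in the same step? C7-O5 drops to a single bond, C1-C6 drops to a single bond, C9-C4 drops to a single bond, and C6-C9 rises to a double bond. You end with a six-membered ring holding one oxygen, here `F[C:9]1=[CH:6][CH2:1][C@H:7](Cc2c(F)c(F)c(F)c(F)c2F)[O:5][CH2:4]1`, and with the trifluoromethyl group in place of the fluoro group, `Fc1c(F)c(F)c(C[C@@H:7]2[CH2:1][CH:6]=[C:9](C(F)(F)F)[CH2:4][O:5]2)c(F)c1F`. C7 keeps its hydrogen and its methylene link to the fluorinated ring.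

Now bring in the other two dienes, `[CH2:1]=[CH:6][C:9](=[CH2:4])C`, the methyl member, and `[CH2:1]=[CH:6][C:9](=[CH2:4])Br`, the bromo member. What differs from one member to the next? One thing alone: the group on C9. Where does that group sit? C9 is an inner carbon of the diene, bonded directly to C4 and to C6, and it stands inside the ring that closes. How would you sort the four? Read the atom attached to C9. Fluoro and bromo put a halogen atom there, while methyl and trifluoromethyl put a carbon there.

So here are your open questions. How high is the barrier for each member? Which other quantity changes along with it? And how far have the two new bonds come at the transition state?

Now the energies. The setting, unless another is named: electronic energy, ωB97M-V/def2-TZVP//B3LYP-D3(BJ)/def2-SVP, the gas phase, with a barrier measured from the separated molecules. Across the four members the calculation finds a range of 5.7 kcal/mol between the lowest and the highest value of the barrier in electronic energy above the separated molecules at ωB97M-V/def2-TZVP//B3LYP-D3(BJ)/def2-SVP in the gas phase in the series. Where does each member stand? In rising order of the barrier in electronic energy above the separated molecules at ωB97M-V/def2-TZVP//B3LYP-D3(BJ)/def2-SVP in the gas phase: the trifluoromethyl member, 21.3 kcal/mol; the bromo member, 23.7 kcal/mol, and the methyl member, 24.6 kcal/mol, about the same; the fluoro member, 27.0 kcal/mol.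

Next, look at the other end of the path, the reaction energy. In rising order of the reaction energy in electronic energy between the separate, relaxed molecules of the two sides at ωB97M-V/def2-TZVP//B3LYP-D3(BJ)/def2-SVP in the gas phase: the trifluoromethyl member, -31.3 kcal/mol; the bromo member, -30.0 kcal/mol, and the methyl member, -29.8 kcal/mol, about the same; the fluoro member, -27.0 kcal/mol. Does the reaction energy go along with the barrier here?

Among the four members, in every pair that differs in both, the lower barrier in electronic energy above the separated molecules at ωB97M-V/def2-TZVP//B3LYP-D3(BJ)/def2-SVP in the gas phase goes with the lower reaction energy between the separate, relaxed molecules of the two sides.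

Now turn to the geometry of the saddle point. How long is C4-O5 at the transition state? In rising order of the length of C4-O5 at the transition state: the trifluoromethyl member, 2.00 Å, and the bromo member, 2.01 Å, about the same; the fluoro member, 2.06 Å, and the methyl member, 2.07 Å, about the same. Does that distance go along with the barrier here?

Among the four members, in every pair that differs in both, the lower barrier in electronic energy above the separated molecules at ωB97M-V/def2-TZVP//B3LYP-D3(BJ)/def2-SVP in the gas phase goes with the shorter C4-O5 distance at the transition state; in two further pairs the barrier differs though that distance does not.

Now for the bond orders. The bond orders are of Wiberg's kind, in the IAO basis, at B3LYP-D3(BJ)/def2-SVP. Take the fluoro member again: C1-C7 has covered 51% of the way to its product bond order at the transition state of the fluoro member, and C4-O5 has covered 36% of the way to its product bond order. Which of the two has come further there? At the transition state of the fluoro member, C1-C7 is further along than C4-O5. On average the two forming bonds stand at 43% of their change in bond order at the transition state of the fluoro member.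

Go back to the other diene you met at the start, the trifluoromethyl member: C1-C7 has covered 43% of the way to its product bond order at the transition state of the trifluoromethyl member, and C4-O5 has covered 38% of the way to its product bond order. In the methyl member, C1-C7 has covered 48% of the way to its product bond order at the transition state of the methyl member, and C4-O5 has covered 34% of the way to its product bond order. The bromo member completes the set: C1-C7 has covered 46% of the way to its product bond order at the transition state of the bromo member, and C4-O5 has covered 37% of the way to its product bond order.

How evenly do the two new bonds grow? For the pair you began with, the calculation has a synchronicity of 0.94 at the transition state of the trifluoromethyl member and a synchronicity of 0.83 at the transition state of the fluoro member. The other two dienes come with a synchronicity of 0.83 at the transition state of the methyl member and a synchronicity of 0.89 at the transition state of the bromo member.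

One last question: where on the path does the saddle point lie? The transition state is central in all four members.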